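`CNC(C)C[OH:9].[O:1]=[NH:4]`

Two bonds have to be made here, N4-O9 and O1-H9, and one has to be broken, O9-H9. The whole step reads `CNC(C)C[OH:9].[O:1]=[NH:4]>>CNC(C)C[O:9][NH:4][OH:1]`. The alcohol `CNC(C)C[OH:9]` brings the hydroxyl group, O9 with its hydrogen H9, at the end of a chain that also holds a secondary amine two carbons away from the oxygen. The small reactant `[NH:4]=[O:1]` is drawn with a double bond between N4 and O1. In the product `CNC(C)C[O:9][NH:4][OH:1]` O9 is bonded to N4, the former H9 is bonded to O1, and N4-O1 drops to a single bond. So the hydroxyl group adds across the nitrogen-oxygen double bond: oxygen to nitrogen, hydrogen to oxygen.

The four reacting atoms, O9, N4, O1 and H9, form a ring of four atoms at the transition state. That raises the questions a bench chemist asks of any such addition. How close are the heavy atoms N4 and O9 at the saddle point? Where does H9 sit between its two oxygens? Which of the changing bonds has come further?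

The saddle point and the energies are the RGD1 data set's: electronic energies at B3LYP-D3/TZVP in the gas phase, each side as the set optimised it, each molecule on its own. The set assigned the saddle point to this reaction with a trained classifier and reports no path followed from it at a DFT level. Bond orders (Wiberg, IAO basis) and IAO charges are ours, at B3LYP-D3(BJ)/def2-SVP on the set's geometries.

On the distances, the optimised saddle point has N4-O9 at 1.69 Å at the transition state. For the hydrogen between the two oxygens, O1-H9 at the transition state, 1.30 Å, is longer than O9-H9, 1.19 Å.

How far has each bond come? In terms of bond order, N4-O9 has made 73% of its change in bond order at the transition state, and O1-H9 has made 44% of its change in bond order. For the bond that breaks, O9-H9 has made 46% of its change in bond order. Setting the heavy-atom bond beside the hydrogen transfer, N4-O9 is further along than O1-H9 at the transition state. For the two bonds to hydrogen, O9-H9 and O1-H9 are about equally far along at the transition state. What of the former double bond? The computed structure shows a bond order of 1.21 for N4-O1 at the transition state.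

Does the saddle point look like the reactants or like the product? By the bond orders, the three forming and breaking bonds have made 54% of their change in bond order on average at the transition state, and the transition state is central.

Now the cost of the four-atom ring. How high is the climb? The calculation finds a barrier above the separate reactants that comes to 41.0 kcal/mol. How do the two sides compare? The addition has a reaction energy that comes to -8.4 kcal/mol. For the way back, splitting the adduct into alcohol and nitrogen-oxygen compound again, there is a reverse barrier of 49.4 kcal/mol above the product.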